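Start with what sits on the six carbons that matter. The compound is `Oc1ccc([C:5]([CH2:6][CH2:2][CH:7]=[CH2:1])=[CH2:3])cc1`, a chain with an alkene at each end. C5 is an alkene carbon, and it carries the only substituent on the reacting atoms, a benzene ring with a hydroxyl group at the position opposite the point of attachment. C3 is the methylene end of that alkene. C7 carries one hydrogen and is double bonded to the methylene end C1. C6 and C2 are the two saturated methylene groups that link the alkenes.

The rearrangement is `Oc1ccc([C:5]([CH2:6][CH2:2][CH:7]=[CH2:1])=[CH2:3])cc1>>Oc1ccc([C:5](=[CH2:6])[CH2:3][CH2:1][CH:7]=[CH2:2])cc1`. C1-C3 forms and C2-C6 breaks. C7-C2 rises to a double bond, and C6-C5 rises to a double bond. C1-C7 drops to a single bond, and C5-C3 drops to a single bond. The product `C=CCCC(=C)c1ccc(O)cc1` is the same compound as the starting material, with the aryl group again on an alkene carbon. At the transition state the reacting atoms form a ring of six atoms. The bonds are the same both ways, and the fork lies in the shape of that ring, which goes by the name chair on one path and boat on the other.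

From the structures alone, the forecaster reasoned that the chair shape would set the two three-carbon fragments staggered against each other. It reasoned that the boat shape would stack them eclipsed, that C5 and C7 would come close, and that the hydrogens on the four end carbons would eclipse as well. The forecaster thought that the aryl group could conjugate with its own fragment in either shape. The distant hydroxyl group was expected to act equally in both. In the boat the aryl group was expected to add something to the penalty through its nearness to C7. The forecaster expected that the chair path would have the lower barrier by the customary margin for an open-chain diene with one interior substituent.

For the energies, what follows is electronic energy at ωB97M-V/def2-TZVP on geometries from B3LYP-D3(BJ)/def2-SVP in the gas phase wherever nothing else is named, with each barrier counted from the reactant at its lowest located minimum. On the order of the two barriers, the blind forecast that the chair path would have the lower barrier holds: the barrier in electronic energy above the reactant at its lowest located minimum at ωB97M-V/def2-TZVP//B3LYP-D3(BJ)/def2-SVP in the gas phase on the boat path, 44.6 kcal/mol, is higher than that on the chair path, 36.9 kcal/mol. The blind forecast of 6.0 kcal/mol for the gap by which the chair path would lie below the other, both barriers taken in electronic energy above the reactant at its lowest located minimum at ωB97M-V/def2-TZVP//B3LYP-D3(BJ)/def2-SVP in the gas phase, came out 1.7 kcal/mol too small, which counts as a hit.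

In the calculation, the barrier in electronic energy above the reactant at its lowest located minimum at ωB97M-V/def2-TZVP//B3LYP-D3(BJ)/def2-SVP in the gas phase of the boat path lies 7.7 kcal/mol above that of the chair path. As the verdict on the fork, the chair path is favoured over the boat path, of the paths computed. On the geometry's own footing, the barrier in electronic energy above the reactant at its lowest located minimum at B3LYP-D3(BJ)/def2-SVP in the gas phase on the chair path, 30.3 kcal/mol, is lower than that on the boat path, 38.3 kcal/mol. The two sides being one compound, the reaction energy in electronic energy between the separate, relaxed molecules of the two sides at ωB97M-V/def2-TZVP//B3LYP-D3(BJ)/def2-SVP in the gas phase on the chair path, 0.0 kcal/mol, and that on the boat path, 0.0 kcal/mol, are about the same.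

What sets the two saddle points apart? A note on the yardstick comes before the bonds: bond orders are Wiberg bond orders in the IAO basis, at B3LYP-D3(BJ)/def2-SVP. Taking the two sigma bonds as a pair, the mean share of their change in bond order that the two forming and breaking bonds have made at the chair transition state, 49%, and that at the boat transition state, 50%, are about the same, and the transition state is central in both paths. The split between the two bonds is the next question. For the new bond, the share of its change in bond order that C1-C3 has made at the chair transition state, 68%, is larger than that at the boat transition state, 44%. For the old one, the share of its change in bond order that C2-C6 has made at the boat transition state, 56%, is larger than that at the chair transition state, 31%. Within the chair shape, at the chair transition state, C2-C6 is less advanced than C1-C3. The optimised structures also give a single measure of how evenly the changes run: the synchronicity at the boat transition state, 0.88, is larger than that at the chair transition state, 0.62.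

How does the progress of the breaking bond go with the barrier in this pair?

In this pair the lower barrier in electronic energy above the reactant at its lowest located minimum at ωB97M-V/def2-TZVP//B3LYP-D3(BJ)/def2-SVP in the gas phase goes with the smaller share of its change in bond order that C2-C6 has made at the transition state.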